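`[H]/N=[C:4](/C)[NH2:8].C/[N:7]=[CH:5]/O`

I start with what is drawn. C4 carries a methyl group, an imino nitrogen and the amino nitrogen N8. C5 carries a hydrogen, a hydroxy group and a double bond to N7. N7 carries a methyl group. So one partner brings C4 and N8, and the other brings C5 and N7. The reaction as drawn is `[H]/N=[C:4](/C)[NH2:8].C/[N:7]=[CH:5]/O>>[H]/N=[C:4](/C)[N:7](C)[C@H:5](O)[NH2:8]`.

I read off the changes. C5-N8 forms. N7-C4 forms. C4-N8 breaks. C5-N7 drops to a single bond. That makes two bonds formed and one broken. At the transition state C4, N8, C5 and N7 stand in a ring of four atoms.

Now I take up the forecaster's reasoning from these structures. The forecaster reasoned that a ring of four nitrogen and carbon atoms would be poorly suited to a synchronous passage. It expected a barrier above those of ordinary nucleophilic additions. The forecaster argued that C5 would be the more electrophilic carbon. It thought that C4 would be shielded by its two nitrogens and its methyl group. It reasoned that N8 would be the better nucleophile and would reach C5 first. It expected N7 to be a weaker donor that would close onto C4 only after that. It reasoned that the path would still have work to do behind the saddle. The forecaster concluded that the transition state would be late, and it expected the path to run in two stages.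

Now I walk the path from the reactant end. Two conventions come before any number. Bond orders are Wiberg bond orders in the IAO basis. Also, what follows is electronic energy at B3LYP-D3(BJ)/def2-SVP in the gas phase wherever nothing else is named, with each barrier counted from the complex of the two partners.

I watch C5-N8 here: at 25% of the stretch of the path in which the bonds change the electronic energy at B3LYP-D3(BJ)/def2-SVP in the gas phase is 50.1 kcal/mol above the complex of the two partners, with C5-N8 at 1.82 Å (bond order 0.41), N7-C4 at 2.23 Å (0.12), C4-N8 at 1.50 Å (0.91).

Where does the transition state lie? The transition state lies at 43% of the stretch of the path in which the bonds change. On its character, the blind forecast that the transition state would be late does not hold: judged by how far the bond changes have come, the transition state is central.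

I want its height next. The transition state carries a barrier in electronic energy above the complex of the two partners at B3LYP-D3(BJ)/def2-SVP in the gas phase that comes to 57.3 kcal/mol. Right beside it stands a barrier in electronic energy above the complex of the two partners at ωB97M-V/def2-TZVP//B3LYP-D3(BJ)/def2-SVP in the gas phase that comes to 56.7 kcal/mol. The blind forecast of 40.0 kcal/mol for the barrier in electronic energy above the complex of the two partners at B3LYP-D3(BJ)/def2-SVP in the gas phase came out 17.3 kcal/mol too low.

Do the bonds change together or one after the other? Along the path C5-N8 changes before C4-N8. Along the path N7-C4 and C4-N8 change together. Now the two new bonds: the blind forecast that C5-N8 would change before N7-C4 along the path has the numbers leaning its way: they put C5-N8 ahead, though not by enough on every measure for a firm call. The forecast that the path would run in two stages does not hold: the path runs in one stage.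

Then I turn to C4-N8: at 76% of the stretch of the path in which the bonds change the electronic energy at B3LYP-D3(BJ)/def2-SVP in the gas phase is 34.1 kcal/mol above the complex of the two partners, with C5-N8 at 1.46 Å (bond order 0.96), N7-C4 at 1.58 Å (0.86), C4-N8 at 2.01 Å (0.21). The point at 76% of that stretch is not the path's end: its energy stands 32.2 kcal/mol above the minimum at the product end of the path. The calculation gives a reaction energy in electronic energy between the minima at the two ends of the path at B3LYP-D3(BJ)/def2-SVP in the gas phase that comes to 1.9 kcal/mol.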